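Start with me at the reactant end of the path, with the open chain `C=C/C(Cl)=C/CCC/C=C/C(F)(F)F`. Here is the whole step with its atoms labelled: `FC(F)(F)/[CH:6]=[CH:5]/CCC/[CH:2]=[C:3](\Cl)[CH:7]=[CH2:1]>>FC(F)(F)[C@@H:6]1[CH2:1][CH:7]=[C:3](Cl)[C@@H:2]2CCC[C@H:5]21`. As drawn, from left to right, this step is an intramolecular Diels-Alder reaction.

Take a pencil and follow the chain with me. C1 is a methylene end, double-bonded to C7. C7 is bonded to C3, and C3 carries the chlorine and a double bond to C2. From C2, three methylene groups run along to C5. C5 is double-bonded to C6, and C6 carries the trifluoromethyl group.

Now compare the two sides of the drawing. Two bonds form, C1-C6 and C2-C5. In the drawn product, C7-C3 rises to a double bond, and C1-C7, C3-C2 and C6-C5 each drop to a single bond. The trifluoromethyl group stays on C6, and the chlorine stays on C3. The drawn product holds a six-membered ring fused to a five-membered ring, and the three methylene groups end up in the five-membered ring.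

You need two conventions for what comes next. The level is B3LYP-D3(BJ)/def2-SVP in the gas phase, the energies are given in electronic energy and a barrier is counted from the minimum at the reactant end of the path, unless something else is named. Charges are IAO charges and bond orders are Wiberg bond orders in the IAO basis.

Now walk along the path with me. Where does the transition state lie? The transition state comes at 46% of the stretch of the path in which the bonds change. Keep your eye on C1-C6 and C2-C5 at that saddle point. 46% of the way along the stretch of the path in which the bonds change, the electronic energy at B3LYP-D3(BJ)/def2-SVP in the gas phase lies 20.4 kcal/mol above the minimum at the reactant end of the path; C1-C6 measures 2.31 Å (bond order 0.33), C2-C5 measures 2.20 Å (0.36).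

How high is the barrier, then? The calculation gives a 20.4 kcal/mol barrier at B3LYP-D3(BJ)/def2-SVP in the gas phase, in electronic energy, above the minimum at the reactant end of the path. Right beside it stands a 24.4 kcal/mol barrier at ωB97M-V/def2-TZVP//B3LYP-D3(BJ)/def2-SVP in the gas phase, in electronic energy, above the minimum at the reactant end of the path.

And how far have the forming bonds come at the saddle point? The two forming bonds have made 35% of their change in bond order at the transition state, on average: by that measure (under 40% early, over 60% late) it is early; where it lies on the way, in per cent of the stretch, is another measure. In the optimised saddle point, the two rings meet at C2-C5, and the ring fusion is trans. The path has a single stage.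

Past the saddle point, look at C1-C6 and C2-C5 once more. 96% of the way along the stretch of the path in which the bonds change, the electronic energy at B3LYP-D3(BJ)/def2-SVP in the gas phase lies 15.5 kcal/mol below the minimum at the reactant end of the path; C1-C6 measures 1.73 Å (bond order 0.91), C2-C5 measures 1.65 Å (0.91). At 96% of that stretch the path is not yet at its end: the energy there lies 20.8 kcal/mol above the minimum at the product end of the path. The step as a whole has a reaction energy of -36.3 kcal/mol at B3LYP-D3(BJ)/def2-SVP in the gas phase, in electronic energy, between the minima at the two ends of the path.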